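Which bonds have to be made and broken in `C=C/[CH:4]=[N+:7](/C)[O-:8].COC[N:9]=[CH2:2]>>C=C[C@H:4]1[N:7](C)[O:8][CH2:2][N:9]1COC`? C4-N9 and O8-C2 form. The new ring holds five atoms: C4, N7, O8, C2 and N9. C4-N7 drops to a single bond. N9-C2 drops to a single bond as well. The step drawn here, read from left to right, is a 1,3-dipolar cycloaddition of a nitrone to an imine.

Before anyone quotes a barrier for this step, a sceptic has to ask what the word refers to. Which kind of energy is meant, and counted from where? How high is the saddle point on each count, and where does the path end?

Start with the bare electronic energy. What follows is electronic energy at ωB97M-V/def2-TZVP on geometries from B3LYP-D3(BJ)/def2-SVP in the gas phase wherever nothing else is named, with each barrier counted from the separated molecules. The calculation places the step behind a 14.6 kcal/mol barrier in electronic energy above the separated molecules at ωB97M-V/def2-TZVP//B3LYP-D3(BJ)/def2-SVP in the gas phase. What does that number leave out? The vibrations come in next, and with zero-point energy the step stands behind a 16.3 kcal/mol barrier in electronic energy with zero-point energy above the separated molecules at ωB97M-V/def2-TZVP//B3LYP-D3(BJ)/def2-SVP in the gas phase. Enthalpy is the next kind to ask about, and here the step faces a 15.6 kcal/mol barrier in enthalpy above the separated molecules at ωB97M-V/def2-TZVP//B3LYP-D3(BJ)/def2-SVP in the gas phase. Free energy brings its own figure, a 29.3 kcal/mol barrier in free energy (harmonic, 1 atm) above the separated molecules at ωB97M-V/def2-TZVP//B3LYP-D3(BJ)/def2-SVP in the gas phase. The treatment of the low modes has to be named too, and the one after Grimme yields a 29.9 kcal/mol barrier in free energy (low modes after Grimme, 1 atm) above the separated molecules at ωB97M-V/def2-TZVP//B3LYP-D3(BJ)/def2-SVP in the gas phase.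

One more choice remains open. The standard state of a free energy for dissolved molecules is the reference concentration at which every species is taken to stand. Named as a concentration, that reference yields a 27.4 kcal/mol barrier in free energy (harmonic, 1 M) above the separated molecules at ωB97M-V/def2-TZVP//B3LYP-D3(BJ)/def2-SVP in the gas phase, and with the low modes after Grimme it yields a 28.0 kcal/mol barrier in free energy (low modes after Grimme, 1 M) above the separated molecules at ωB97M-V/def2-TZVP//B3LYP-D3(BJ)/def2-SVP in the gas phase.

Now the starting point. Two partners can be counted from where they lie apart or from the complex that they form. From that complex the calculation reports a 20.5 kcal/mol barrier in electronic energy above the complex of the two partners at ωB97M-V/def2-TZVP//B3LYP-D3(BJ)/def2-SVP in the gas phase. The same complex carries a 22.7 kcal/mol barrier in free energy (low modes after Grimme, 1 atm) above the complex of the two partners at ωB97M-V/def2-TZVP//B3LYP-D3(BJ)/def2-SVP in the gas phase. How far apart do the two zeros lie when the energies are taken at the level of the geometries? Counted from the complex of the two partners the barrier in electronic energy at B3LYP-D3(BJ)/def2-SVP in the gas phase is 8.7 kcal/mol higher than counted from the separated molecules. The depth of the complex is no sharp number here: in a double-zeta basis close partners borrow each other's basis functions, and that lowers both the complex and the transition state by a few kcal/mol against the separated molecules.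

Where does the step lead? The path closes with a reaction energy of -10.0 kcal/mol in electronic energy between the minima at the two ends of the path at B3LYP-D3(BJ)/def2-SVP in the gas phase. The step ends with a reaction energy of -17.7 kcal/mol in electronic energy between the minima at the two ends of the path at ωB97M-V/def2-TZVP//B3LYP-D3(BJ)/def2-SVP in the gas phase.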